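The groups at the reacting atoms can be read straight from the drawing: `CCC[N-:9]/[N+:3](C)=[N:4]/C.FC(F)(F)[C:5]#[CH:7]>>CCC[N:9]1[N:3](C)[N:4](C)[C:5](C(F)(F)F)=[CH:7]1`. As drawn, from left to right, this step is a 1,3-dipolar cycloaddition of an azimine to an alkyne. In the azimine `CCC[N-:9]/[N+:3](C)=[N:4]/C`, three nitrogens form a chain. The end atom N9 bears a propyl group and the formal negative charge; the central atom N3 bears a methyl group and the formal positive charge; the opposite end atom N4 bears a methyl group and is drawn double-bonded to N3. The alkyne `FC(F)(F)[C:5]#[CH:7]` has a trifluoromethyl group on C5, and C7, at the far end of the triple bond, carries a hydrogen. Two bonds form: N4-C5 joins the methyl-bearing end nitrogen to the carbon with the trifluoromethyl group, and N9-C7 joins the propyl-bearing nitrogen to the carbon with the hydrogen. In the product `CCC[N:9]1[N:3](C)[N:4](C)[C:5](C(F)(F)F)=[CH:7]1`, N4-N3 drops to a single bond, C5-C7 is drawn as a double bond, and the formal charges on N9 and N3 are gone. The atoms N9, N3, N4, C5 and C7 make up its ring of five atoms. No structure was relaxed in a solvent model: each such model acts on the gas-phase geometries as they are; as its zero a barrier has the separated molecules; the barriers told here are electronic energies, all at B3LYP-D3(BJ)/def2-SVP. From a conductor-like polarizable continuum model of acetonitrile to the SMD (solvation model based on density) continuum model of acetonitrile this step's barrier goes from 9.8 kcal/mol to 8.6 kcal/mol, a shift of -1.2 kcal/mol with the change of model. Across the 418 steps counted in this class, eight of ten shifts lie from -1.5 kcal/mol to -0.5 kcal/mol, around a median of -1.0 kcal/mol; this step, itself counted, lies within that span. Where a further step of this class comes in, the estimate of the barrier in the SMD model of acetonitrile is the value in the conductor-like model of acetonitrile less 1.0 kcal/mol, in most cases within 0.5 kcal/mol, the span's greatest distance from the median; no error of a continuum model is in that margin, only the spread of the shift. Taking this step as the case, 9.8 kcal/mol less 1.0 kcal/mol is 8.8 kcal/mol, and the calculation in the SMD model of acetonitrile has 8.6 kcal/mol, so that 0.2 kcal/mol lies between the two, inside the margin; without the 1.0 kcal/mol of the rule the gap is 1.2 kcal/mol.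

How often such an estimate holds was counted on some computed cases of the class; for further cases it may hold less often.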